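`COc1ccccc1[C@:8]1(C(F)(F)F)[CH2:7][C:1](=O)[O:9]1`

All right, structures first. C8 carries an aryl ring with an ortho methoxy group, and it also carries a trifluoromethyl group. C8 is bonded to O9 and to the methylene carbon C7. C7 is bonded to C1, the carbonyl carbon, and C1 is bonded back to O9. The lactone ring has four atoms. I write the step down: `COc1ccccc1[C@:8]1(C(F)(F)F)[CH2:7][C:1](=O)[O:9]1>>COc1ccccc1[C:8](C(F)(F)F)=[CH2:7].O=[C:1]=[O:9]`. As drawn, from left to right, this step is a loss of carbon dioxide from a beta-lactone ([2+2] cycloreversion to an alkene).

I commit to the bookkeeping. C7-C1 breaks and C8-O9 breaks. C7-C8 rises to a double bond, and O9-C1 rises to a double bond in the carbon dioxide.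

What should this cost? The forecaster reasoned that C8-O9 would stretch further than C7-C1 at the transition state. It expected partial positive character on C8. The aryl ring should delocalize that charge and ease the barrier. The trifluoromethyl group should pull the opposite way. The forecaster judged that these two influences would roughly cancel. It expected a barrier close to that of a simple tertiary beta-lactone.

And the energy of the whole step? The forecaster reasoned that opening the ring and making the second carbon-oxygen double bond of carbon dioxide would drive the step. It argued that losing two single bonds for one new carbon-carbon pi bond would oppose that drive. It expected conjugation with the aryl ring to stabilize the alkene reasonably. The forecaster concluded that the step should be clearly downhill on electronic energy.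

Now I need a convention. Barriers are counted from the reactant at its lowest located minimum; unless something else is named they are given in electronic energy, in the gas phase, at ωB97M-V/def2-TZVP//B3LYP-D3(BJ)/def2-SVP.

How high is the saddle point? The calculation gives a barrier of 44.4 kcal/mol in electronic energy above the reactant at its lowest located minimum at ωB97M-V/def2-TZVP//B3LYP-D3(BJ)/def2-SVP in the gas phase. On the climb itself, the blind forecast of 38.0 kcal/mol for the barrier in electronic energy above the reactant at its lowest located minimum at ωB97M-V/def2-TZVP//B3LYP-D3(BJ)/def2-SVP in the gas phase came out 6.4 kcal/mol too low.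

I keep the geometries and change the level. The barrier in electronic energy above the reactant at its lowest located minimum in the gas phase, always with the saddle point and the minima on both sides as optimised at B3LYP-D3(BJ)/def2-SVP, comes to 35.4 kcal/mol at B3LYP-D3(BJ)/def2-SVP, 36.0 kcal/mol at B3LYP/6-31G(d), 39.4 kcal/mol at PBE0-D3(BJ)/def2-TZVP, 45.4 kcal/mol at ωB97X-D/def2-SVP and 44.4 kcal/mol at ωB97M-V/def2-TZVP.

Now I hold each level against the geometry's own. Going from B3LYP-D3(BJ)/def2-SVP to B3LYP/6-31G(d)//B3LYP-D3(BJ)/def2-SVP, in electronic energy in the gas phase, moves the barrier, counted from the reactant at its lowest located minimum, by 0.6 kcal/mol, which counts as about the same. I move on. Going from B3LYP-D3(BJ)/def2-SVP to PBE0-D3(BJ)/def2-TZVP//B3LYP-D3(BJ)/def2-SVP, in electronic energy in the gas phase, raises the barrier, counted from the reactant at its lowest located minimum, by 4.0 kcal/mol. One more. Going from B3LYP-D3(BJ)/def2-SVP to ωB97X-D/def2-SVP//B3LYP-D3(BJ)/def2-SVP, in electronic energy in the gas phase, raises the barrier, counted from the reactant at its lowest located minimum, by 10.0 kcal/mol.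

Where does the step lead? The path closes with a -13.9 kcal/mol reaction energy in electronic energy between the minima at the two ends of the path at ωB97M-V/def2-TZVP//B3LYP-D3(BJ)/def2-SVP in the gas phase. The calculation also holds a -17.2 kcal/mol reaction energy in electronic energy between the minima at the two ends of the path at B3LYP-D3(BJ)/def2-SVP in the gas phase. I finish with a -6.5 kcal/mol reaction energy in electronic energy between the separate, relaxed molecules of the two sides at ωB97M-V/def2-TZVP//B3LYP-D3(BJ)/def2-SVP in the gas phase. The blind forecast of -17.0 kcal/mol for the reaction energy in electronic energy between the separate, relaxed molecules of the two sides at ωB97M-V/def2-TZVP//B3LYP-D3(BJ)/def2-SVP in the gas phase came out 10.5 kcal/mol too low.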